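The path opens at its reactant end, where no bond has started to change. The reaction runs as `Cl[C:7]1=[C:9](c2ccoc2)[O:6][C:4](=[O:2])[C:3]1=[O:10]>>[O+:2]#[C-:4].Cl[C:7]([C:9](c1ccoc1)=[O:6])=[C:3]=[O:10]`. The step drawn here, read from left to right, is a loss of carbon monoxide from a furan-2,3-dione to an alpha-oxoketene.

The reactant, `[O:2]=[C:4]1[O:6][C:9](c2ccoc2)=[C:7](Cl)[C:3]1=[O:10]`, is a neutral molecule built on a five-membered ring of four carbon atoms and one oxygen atom. Going round that ring, O6 is bonded to C4, C4 to C3, C3 to C7, C7 to C9, and C9 back to O6. C4 carries O2 as a carbonyl oxygen and C3 carries O10 in the same way, so the two carbonyl carbons stand next to each other in the ring, and O6 stands between C4 and C9. The ring double bond joins C7 and C9. C7 bears a chlorine atom and is also bonded to the carbonyl carbon C3. C9 bears a furan ring, attached through a ring carbon that is not bonded to the furan oxygen, and C9 is also bonded to O6.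

Two bonds break in this step: O6-C4 and C4-C3. Both belong to the ring and both end at C4, so C4 leaves the ring with O2 still attached. The departing fragment is carbon monoxide, `[C-:4]#[O+:2]`, drawn with a triple bond and with formal charges of minus on carbon and plus on oxygen. C4-O2 rises from a double to a triple bond. What remains of the ring is the open chain `[O:10]=[C:3]=[C:7](Cl)[C:9](=[O:6])c1ccoc1`. O6 keeps C9 as its one neighbour, and O6-C9 rises to a double bond. C9 is now a ketone carbon that carries the furan ring. C7-C9 drops to a single bond. C3-C7 rises to a double bond, and C3 stands doubly bonded to both C7 and O10: this is the cumulated unit of the ketene. C7 keeps its chlorine atom and links the ketene carbon C3 to the ketone carbon C9. No bond forms between atoms that were apart in the reactant. The bonds to the chlorine atom and to the furan ring are drawn alike on both sides of the reaction.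

How far a bond has come means the share that it has made of its change in Wiberg bond order between the path's two ends; energies are electronic, at B3LYP-D3(BJ)/def2-SVP, in the gas phase, counted from the minimum at the reactant end of the path. The step has a barrier of 35.5 kcal/mol and a reaction energy of +26.2 kcal/mol. At the saddle point O6-C4 measures 2.17 Å (bond order 0.19) and C4-C3 measures 2.19 Å (bond order 0.27). The 158 steps of its class, computed alike, have a median of 69% for how far the two breaking bonds have come at the saddle point, and eight of ten lie between 65% and 74%; here it is 75% on the mean: this step lies at the upper edge of that span. Cut in two at their median reaction energy, +18.8 kcal/mol, these steps part so: the less uphill half has its saddle points at a median of 67%, the other half at 72%: in this class the bonds have come less far at the saddle points of the less uphill steps; this step is of the more uphill half. Taken class by class, 87 classes computed alike: the classes' saddle points lie at a median of 27% in the third with the most downhill median reaction energies (-107.9 kcal/mol to -31.5 kcal/mol), 39% in the middle third, 51% in the third at the uphill end (-9.5 kcal/mol to +39.7 kcal/mol); this step's class, at +18.8 kcal/mol, belongs to the last third; for related steps textbooks know this direction, the more downhill the earlier the saddle point, as the Hammond postulate. Of every 100 steps of this step's class 78 have the bond in O6-C4's place further along at the saddle point, 0 the one in C4-C3's place, and in 22 the two are level or no call can be made; for this step no call can be made.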